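How far does the barrier of this ring-opening step depend on which of two calculations I take, and what do I allow for on the next step of its kind?

Start from the drawing, `CC1N[C:6](C)(O)[C:5]1(O)[OH:3]>>CC(N[CH:6](C)O)[C:5](O)=[O:3]`: C5 carries two hydroxyl groups, one of them O3-H3, and its neighbour C6 carries a methyl group, a hydroxyl group and the ring nitrogen.

What is called its class here: steps of two public data sets, computed anew, whose bonds form, break and change in order between the same elements and in the same pattern as this one's.

The reactant is a saturated four-membered ring of three carbons and one nitrogen. Going round it from the nitrogen, which bears a hydrogen, you meet C6, then C5, then a carbon bearing a methyl group and a hydrogen, and that carbon closes the ring back onto the nitrogen. The ring bond C6-C5 therefore joins two neighbouring carbons that both bear hydroxyl groups. Neither C5 nor C6 bears a hydrogen in the reactant, and H3 is the hydroxyl hydrogen on O3.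

Now read across the arrow. Two bonds break in this step, O3-H3 and the ring bond C6-C5. One new bond forms, C6-H3, and C5-O3 rises to a double bond. At the saddle point, C5, O3, H3 and C6 form a ring of four atoms.

The product is an open chain. C5 is now the carbon of a carboxylic acid group, with O3 as its doubly bonded oxygen, and it stays attached to the carbon bearing the methyl group. C6 now bears the former H3 beside its methyl group, its hydroxyl group and the nitrogen, which links the two carbons that were ring members.

Electronic energies in the gas phase, barriers from the minimum at the reactant end of the path; both levels on geometries from B3LYP-D3(BJ)/def2-SVP.

At B3LYP/def2-SVP this step's barrier is 67.0 kcal/mol, at B3LYP-D3(BJ)/def2-SVP 67.2 kcal/mol: a move by +0.2 kcal/mol.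

In its class, 194 steps computed alike, the same change comes to 0.0 kcal/mol in the median and to between -0.4 kcal/mol and +0.4 kcal/mol in eight of ten: this step lies inside that span.

Between B3LYP/def2-SVP and B3LYP-D3(BJ)/def2-SVP the class's median move is small, 0.0 kcal/mol: on a next step of this class computed alike it is the allowance that counts: 0.4 kcal/mol around the barrier at B3LYP/def2-SVP with the median added, as in eight of ten or more of these steps.

For this step the sum is 67.0 kcal/mol and the barrier at B3LYP-D3(BJ)/def2-SVP 67.2 kcal/mol: 0.2 kcal/mol apart, within the allowance; with nothing added the two barriers lie 0.2 kcal/mol apart; this step is one of the 194 steps counted.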